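In the carbamic acid `N[C:5](O)=[O:8]`, C5 is a carbonyl carbon: it carries an amino group and a hydroxyl group and is double-bonded to O8, which has no other neighbour. In the secondary amine `C[NH:1][CH:6](C)C`, N1 carries a methyl group and one hydrogen, and its third bond goes to C6. C6 is the branching carbon of an isopropyl group, with two methyl groups and one hydrogen of its own. The step is drawn as `N[C:5](O)=[O:8].C[NH:1][CH:6](C)C>>C[NH:1][C@:5](N)(O)[O:8][CH:6](C)C`. A class means here the same pattern of bonds that form, break or change their order, between the same elements; its members are steps of two public data sets, computed anew. Four atoms react: N1 and C6 of the amine, C5 and O8 of the acid. Two bonds form, both between the two molecules: N1-C5 and C6-O8. One bond breaks, C6-N1, inside the amine. The C5-O8 bond of the acid drops to a single bond. The isopropyl group thus moves from N1 to O8, while N1 keeps its methyl group and its hydrogen. The amino group and the hydroxyl group on C5 take no part in these changes, and no hydrogen moves between atoms. At the saddle point N1, C5, O8 and C6 form a ring of four atoms. In the product `C[NH:1][C@:5](N)(O)[O:8][CH:6](C)C`, C5 bears four single bonds, to the methylamino nitrogen N1, the amino nitrogen, the hydroxyl oxygen and O8, and it is drawn as a stereocentre. O8 is now an ether oxygen between C5 and the isopropyl carbon C6. Barriers from the separated molecules, in electronic energy, in the gas phase, on geometries optimised at B3LYP-D3(BJ)/def2-SVP. Between B3LYP/def2-SVP and B3LYP-D3(BJ)/def2-SVP this step's barrier moves by -6.5 kcal/mol: from 78.6 kcal/mol to 72.1 kcal/mol. Among the 121 steps of its class computed alike the median move is -5.4 kcal/mol; between -7.3 kcal/mol and -4.1 kcal/mol lie eight of ten: this step lies inside that span. A next step of this class computed alike: its barrier at B3LYP/def2-SVP plus the class's median, give or take 1.9 kcal/mol, is what to expect at B3LYP-D3(BJ)/def2-SVP: it held in eight of ten or more of these steps. On this step itself 78.6 kcal/mol with the median added gives 73.2 kcal/mol, 1.1 kcal/mol from the 72.1 kcal/mol at B3LYP-D3(BJ)/def2-SVP: within that allowance; with nothing added the two barriers lie 6.5 kcal/mol apart; this step is one of the 121 steps counted.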